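`CO[C@@]1(C)C[C@@H:1]2[CH:8]=[N:7][C@H:4]1[N:5]=[N:2]2`

The bonds to be broken are C1-N2 and N5-C4, and these two cuts release N2 and N5 from the skeleton as dinitrogen, `[N:2]#[N:5]`. The reaction has no new bond between atoms that start apart; everything else is a change of bond order along atoms already joined. N2-N5 becomes the triple bond of dinitrogen, C1-C8 rises to a double bond, C4-N7 rises to a double bond, and N7-C8 drops to a single bond.

The reactant, `CO[C@@]1(C)C[C@@H:1]2[CH:8]=[N:7][C@H:4]1[N:5]=[N:2]2`, is a bicyclic compound with C1 and C4 as its bridgeheads, each bearing one hydrogen. Three bridges of two atoms join these bridgeheads. The first is the nitrogen pair, with N2 on C1 and N5 on C4, joined by a double bond. The second is the pair C8 and N7, also joined by a double bond, with C8 on C1 and N7 on C4. The third is a carbon bridge: a methylene group on C1 and a quaternary carbon on C4. Each ring of this skeleton has six members.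

The only substituents stand on the quaternary carbon, a methoxy group and a methyl group. Neither is attached to an atom of a breaking bond, but their carbon is bonded directly to C4.

The whole change is `CO[C@@]1(C)C[C@@H:1]2[CH:8]=[N:7][C@H:4]1[N:5]=[N:2]2>>CO[C@@]1(C)C[CH:1]=[CH:8][N:7]=[CH:4]1.[N:2]#[N:5]`. The organic product, `CO[C@]1(C)[CH:4]=[N:7][CH:8]=[CH:1]C1`, is a dihydropyridine with a single ring of six members. Going round from N7, the ring runs through C4, the quaternary carbon, the methylene group, C1 and C8, and back to N7. The methoxy and methyl groups remain together on the quaternary carbon, which is now a ring neighbour of the imine carbon C4. The methylene group still links the quaternary carbon to C1. These two are the ring's saturated carbons, and C1, C8 and C4 each keep their hydrogen.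

As drawn, this reaction is a retro-Diels-Alder loss of dinitrogen from the bicyclic adduct of an azine and an alkene; a card of that class is counted over 40 such reactions that we have computed ourselves, each with a path that joins its two ends; all of them start from the adduct of a 1,2,4-triazine and a 1,1-disubstituted alkene. Energies are electronic energies at ωB97M-V/def2-TZVP//B3LYP-D3(BJ)/def2-SVP in the gas phase; a barrier counts from the minimum at the reactant end of the path. From 9.3 kcal/mol to 11.2 kcal/mol run the middle eight tenths of the card's barriers; the median of all is 10.2 kcal/mol. How far such an estimate carries, the members show: left out in turn and given the median of the others, they are missed by 0.7 kcal/mol on the mean; for 100% of them the estimate lies within two kcal/mol. This reaction's own estimate, made without it, is 10.2 kcal/mol. Its calculated barrier is 10.8 kcal/mol. This barrier lies inside the span in which eight of ten of the card's barriers lie. At 0.6 kcal/mol too low, the estimate's miss is about as large as the card's mean error of 0.7 kcal/mol. At the saddle point, for C1-N2 the card's middle eight tenths run from 1.80 Å to 1.87 Å, the card's estimate is 1.82 Å, the calculated length 1.87 Å; for N5-C4 the card's middle eight tenths run from 1.77 Å to 1.84 Å, the card's estimate is 1.82 Å, the calculated length 1.77 Å. As judged by how far its bonds have changed, the saddle point is early.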